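Let us work through this one together, and we start by reading the drawing. Here is the ethyl case as a labelled reaction: `C/[CH:9]=[CH:4]\[CH:5]=[CH2:8].CC/[CH:1]=[N:3]/C>>CC[C@@H:1]1[CH2:8][CH:5]=[CH:4][C@H:9](C)[N:3]1C`. Look at the diene `[CH2:8]=[CH:5]/[CH:4]=[CH:9]\C` and find its two ends. C8 is a bare methylene end, and C9 carries a methyl group. Now look at the imine `CC/[CH:1]=[N:3]/C`. C1 is the carbon of the carbon-nitrogen double bond, and N3 is its nitrogen, with a methyl group of its own. C1 also carries one hydrogen and the ethyl group. Keep your eye on that group on C1: it is the one place where the six members differ. The diene and the methyl group on N3 stay the same throughout, and so do the labels of the reacting atoms.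

What do all six share? Two bonds form, C8-C1 and C9-N3, and they close a ring. The reacting atoms form a ring of six atoms: C1, C8, C5, C4, C9 and N3. Around that ring the drawn double bonds shift. C1-N3 drops to a single bond, C8-C5 drops to a single bond, C4-C9 drops to a single bond, and C5-C4 rises to a double bond. The product `CC[C@@H:1]1[CH2:8][CH:5]=[CH:4][C@H:9](C)[N:3]1C` holds one ring. In that ring, N3 keeps its methyl group, C9 keeps its methyl group and C1 keeps the ethyl group. The one double bond of the ring is C5-C4. The shape of the transition state in the ethyl member is exo.

Which group sits on C1 in each member? Two members carry an open chain: the ethyl group you have just seen, and the propyl group in `CCC/[CH:1]=[N:3]/C`. In both, C1 is joined to a methylene carbon. The other four carry a ring, joined through one of its carbons. The cyclopropyl group in `C/N=C/C1CC1` is a ring of three carbons. The 1,3-dioxolan-2-yl group in `C/N=C/C1OCCO1` is a ring of five atoms with two oxygens, attached at the carbon between those oxygens. The 3-furyl group in `C/N=C/c1ccoc1` is a ring of five atoms with one oxygen and two double bonds. The 4-pyridyl group in `C/N=C/c1ccncc1` is a ring of six atoms with one nitrogen and three double bonds, attached at the carbon across from that nitrogen. That gives you three pairs as drawn: open chains, rings of single bonds alone, and rings with double bonds.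

What is open, then? How high is the barrier for each member, and which other quantity changes along with it? Take the convention before anything else: what follows is electronic energy at ωB97M-V/def2-TZVP on geometries from B3LYP-D3(BJ)/def2-SVP in the gas phase, with each barrier counted from the separated molecules, wherever nothing else is named. How high is the climb for the drawing we began with? The calculation arrives at a barrier for the ethyl member of 29.8 kcal/mol in electronic energy above the separated molecules at ωB97M-V/def2-TZVP//B3LYP-D3(BJ)/def2-SVP in the gas phase. Next, set two of the ring members against each other: the barrier in electronic energy above the separated molecules at ωB97M-V/def2-TZVP//B3LYP-D3(BJ)/def2-SVP in the gas phase for the 1,3-dioxolan-2-yl member, 28.2 kcal/mol, is lower than that for the 3-furyl member, 29.6 kcal/mol. The second open chain comes out with a barrier for the propyl member of 29.2 kcal/mol in electronic energy above the separated molecules at ωB97M-V/def2-TZVP//B3LYP-D3(BJ)/def2-SVP in the gas phase. Now the remaining two ring members side by side: the barrier in electronic energy above the separated molecules at ωB97M-V/def2-TZVP//B3LYP-D3(BJ)/def2-SVP in the gas phase for the 4-pyridyl member, 28.4 kcal/mol, is lower than that for the cyclopropyl member, 29.6 kcal/mol. All six span a range of 1.6 kcal/mol between the lowest and the highest value of the barrier in electronic energy above the separated molecules at ωB97M-V/def2-TZVP//B3LYP-D3(BJ)/def2-SVP in the gas phase in the series.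

Which quantity do you try? Try the reaction energy, one drawn pair at a time. For the open chains the calculation has a reaction energy of -31.4 kcal/mol in electronic energy between the separate, relaxed molecules of the two sides at ωB97M-V/def2-TZVP//B3LYP-D3(BJ)/def2-SVP in the gas phase for the ethyl member and a reaction energy of -31.8 kcal/mol in electronic energy between the separate, relaxed molecules of the two sides at ωB97M-V/def2-TZVP//B3LYP-D3(BJ)/def2-SVP in the gas phase for the propyl member. The pair with single bonds alone in the ring comes with a reaction energy of -31.9 kcal/mol in electronic energy between the separate, relaxed molecules of the two sides at ωB97M-V/def2-TZVP//B3LYP-D3(BJ)/def2-SVP in the gas phase for the cyclopropyl member and a reaction energy of -34.8 kcal/mol in electronic energy between the separate, relaxed molecules of the two sides at ωB97M-V/def2-TZVP//B3LYP-D3(BJ)/def2-SVP in the gas phase for the 1,3-dioxolan-2-yl member. The pair with double bonds in the ring stands at a reaction energy of -31.3 kcal/mol in electronic energy between the separate, relaxed molecules of the two sides at ωB97M-V/def2-TZVP//B3LYP-D3(BJ)/def2-SVP in the gas phase for the 3-furyl member and a reaction energy of -32.5 kcal/mol in electronic energy between the separate, relaxed molecules of the two sides at ωB97M-V/def2-TZVP//B3LYP-D3(BJ)/def2-SVP in the gas phase for the 4-pyridyl member. Does the reaction energy go along with the barrier here?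
Among the six members, in every pair that differs in both, the lower barrier in electronic energy above the separated molecules at ωB97M-V/def2-TZVP//B3LYP-D3(BJ)/def2-SVP in the gas phase goes with the lower reaction energy between the separate, relaxed molecules of the two sides; in one further pair the barrier differs though the reaction energy does not.
Now turn from the two ends of the path to the saddle point. The bond orders are of Wiberg's kind, in the IAO basis and the charges are IAO charges, at B3LYP-D3(BJ)/def2-SVP. Where on the path do these structures stand? The transition state is early in all six members. How long is the new bond C8-C1 in each member? In rising order of the length of C8-C1 at the transition state: the 1,3-dioxolan-2-yl member, 2.17 Å; the ethyl member, 2.33 Å, and the propyl member, 2.33 Å, about the same; the 4-pyridyl member, 2.53 Å, and the 3-furyl member, 2.54 Å, about the same; the cyclopropyl member, 2.58 Å. Does the C8-C1 distance go along with the barrier?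
Among the six members, in four of the five pairs that differ in both, the lower barrier in electronic energy above the separated molecules at ωB97M-V/def2-TZVP//B3LYP-D3(BJ)/def2-SVP in the gas phase goes with the shorter C8-C1 distance at the transition state, in the other one with the longer; in one further pair the barrier differs though that distance does not.
The other new bond is C9-N3. What length does it have in the open chains? There you find C9-N3 at 2.02 Å at the transition state of the ethyl member and C9-N3 at 2.02 Å at the transition state of the propyl member. The optimised structures of the ring members give C9-N3 at 2.17 Å at the transition state of the 1,3-dioxolan-2-yl member, then C9-N3 at 1.86 Å at the transition state of the cyclopropyl member, C9-N3 at 1.89 Å at the transition state of the 3-furyl member and C9-N3 at 1.90 Å at the transition state of the 4-pyridyl member. How do the two new bonds stand against each other in the ring members? At the transition state of the 1,3-dioxolan-2-yl member, C8-C1 and C9-N3 are about equally far along. At the transition state of the cyclopropyl member, C8-C1 is less advanced than C9-N3, and at the transition state of the 3-furyl member, C8-C1 is less advanced than C9-N3. At the transition state of the 4-pyridyl member, C9-N3 is further along than C8-C1. Does the C9-N3 distance go along with the barrier?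
Among the six members, in four of the five pairs that differ in both, the lower barrier in electronic energy above the separated molecules at ωB97M-V/def2-TZVP//B3LYP-D3(BJ)/def2-SVP in the gas phase goes with the longer C9-N3 distance at the transition state, in the other one with the shorter; in one further pair the barrier differs though that distance does not.
One more quantity for this series is the charge on N3. N3 is the nitrogen of the drawn double bond, and you have met it as one end of a new bond. What charge does it carry at the saddle point in each member? In rising order of the charge on N3 at the transition state: the 1,3-dioxolan-2-yl member, -0.30 e; the ethyl member, -0.25 e, and the propyl member, -0.25 e, about the same; the 3-furyl member, -0.21 e, and the 4-pyridyl member, -0.21 e, and the cyclopropyl member, -0.20 e, about the same.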